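Question: for the ring-forming addition `[CH:5]#[N+:3][NH-:6].CC(=O)O[C:2]1=[CH:1]CCC1>>CC(=O)O[C@:2]12CCC[C@H:1]1[NH:6][N:3]=[CH:5]2`, how does the calculated barrier depend on the level of theory when the geometries are kept unchanged?

Answer. Start from the two molecules as drawn. The three-atom partner `[CH:5]#[N+:3][NH-:6]` is a chain C5, N3, N6: C5 bears one hydrogen, the central N3 carries the formal positive charge, and the terminal N6 bears one hydrogen and the formal negative charge. The other partner, `CC(=O)O[C:2]1=[CH:1]CCC1`, is a five-membered carbon ring with one double bond, C2-C1. C2 bears the oxygen of the acetate group; C1 bears a hydrogen. Each of the two alkene carbons has a ring methylene group as its other neighbour.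

In the product `CC(=O)O[C@:2]12CCC[C@H:1]1[NH:6][N:3]=[CH:5]2` the carbon end of the chain is joined to the acetoxy-bearing carbon and the nitrogen end to its neighbour. Two bonds form: C5-C2 is a new bond, and N6-C1 is a new bond. C2-C1 drops to a single bond, and C5-N3 drops from a triple to a double bond. C2 and C1 become the shared atoms of two fused rings in the product. At the saddle point the reacting atoms form a ring of five atoms.

Saddle point and minima were optimised once, and the other levels are single points on those structures. As for conventions, the level is B3LYP-D3(BJ)/def2-SVP in the gas phase and the energies are given in electronic energy, unless something else is named; a barrier is counted from the separated molecules.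

What does the change to each other level do to the barrier, and how high is it at each?

The shifts come first. Taking away the dispersion term and changing the basis set has this effect: in electronic energy in the gas phase, the change from B3LYP-D3(BJ)/def2-SVP to B3LYP/6-31G(d)//B3LYP-D3(BJ)/def2-SVP raises the barrier, counted from the separated molecules, by 7.2 kcal/mol. For the other functional, in electronic energy in the gas phase, the change from B3LYP-D3(BJ)/def2-SVP to M06-2X/6-31G(d)//B3LYP-D3(BJ)/def2-SVP moves the barrier, counted from the separated molecules, by 0.6 kcal/mol, which counts as about the same.

Now the barriers themselves. The geometry's own level yields a barrier in electronic energy above the separated molecules at B3LYP-D3(BJ)/def2-SVP in the gas phase that comes to 4.8 kcal/mol. The first single point gives a barrier in electronic energy above the separated molecules at B3LYP/6-31G(d)//B3LYP-D3(BJ)/def2-SVP in the gas phase that comes to 12.1 kcal/mol. With the dispersion term kept, the calculation finds a barrier in electronic energy above the separated molecules at B3LYP-D3(BJ)/6-31G(d)//B3LYP-D3(BJ)/def2-SVP in the gas phase that comes to 3.8 kcal/mol. The remaining single point has a barrier in electronic energy above the separated molecules at M06-2X/6-31G(d)//B3LYP-D3(BJ)/def2-SVP in the gas phase that comes to 5.4 kcal/mol.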